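A difluoromethyl group stands right on one reacting carbon of this six-membered ring: `FC(F)[C@@H:5]1[CH:8]=[CH:7][CH2:3][CH:6]=[CH:4]1>>FC(F)[c:5]1[cH:8][cH:7][cH:3][cH:6][cH:4]1.[H][H]`.

As drawn, from left to right, this step is a loss of dihydrogen from a cyclohexa-1,4-diene to an arene.

The reactant is a six-membered carbon ring with two double bonds, C8-C7 and C6-C4. C5 carries the difluoromethyl group and one hydrogen, H5. C3 is a methylene carbon with H3 and one unnamed hydrogen. Each of these two carbons is bonded to one end of each double bond: C5 to C8 and C4, C3 to C7 and C6. The bonds H5-C5 and C3-H3 break, and H5-H3 forms as dihydrogen. The other product is difluoromethylbenzene, `FC(F)[c:5]1[cH:8][cH:7][cH:3][cH:6][cH:4]1`, in which C5-C8, C5-C4, C7-C3 and C3-C6 gain double-bond character and each ring carbon except C5 carries one hydrogen.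

Nothing was optimised in a solvent model: the gas-phase geometries are kept, and the energy in such a model is computed on them as they are; one level serves throughout, B3LYP-D3(BJ)/def2-SVP, and the energies are electronic; barriers are heights above the reactant at its lowest located minimum. This step's barrier is 47.9 kcal/mol in the gas phase and 47.5 kcal/mol in a conductor-like polarizable continuum model of toluene; that makes a shift of -0.4 kcal/mol. In the class as counted, 117 steps, the median of the shifts is -0.2 kcal/mol, and -0.3 kcal/mol to -0.1 kcal/mol is the span of eight in ten; this step is one of the counted; it lies below that span. Should a further step of the class come up, to get the barrier in the conductor-like model of toluene, take 0.2 kcal/mol off the one in the gas phase, plus or minus 0.1 kcal/mol, the farthest that the span runs from its median; the margin tells how well the one medium's barrier can stand in for the other's, nothing on the continuum model's accuracy. Worked through for this step, 47.9 kcal/mol less 0.2 kcal/mol equals 47.7 kcal/mol; the calculation in the conductor-like model of toluene gives 47.5 kcal/mol; the two lie 0.2 kcal/mol apart, outside the margin; without the 0.2 kcal/mol of the rule the gap is 0.4 kcal/mol.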